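Student: Which bonds change when these two molecules react, and what does the path between them look like?

Tutor: Start with the ring of five atoms in which the bonds change, and read it off the drawing: `COC(=O)[C:9]#[N+:7][N-:1]C.CS(=O)(=O)[C:3]#[N:8]>>COC(=O)[c:9]1[n:7][n:1](C)[c:3](S(C)(=O)=O)[n:8]1`. Three of its atoms come from the molecule on the left that carries the ester group. C9 bears that ester group and is drawn with a triple bond to N7, which has a formal positive charge. N7 is joined by a single bond to N1, which has a formal negative charge and bears a methyl group. The other two ring atoms come from the second molecule: C3 bears the methylsulfonyl group and is drawn with a triple bond to N8. On the right the same five atoms stand in one ring, in the sequence C9, N7, N1, C3, N8 and back to C9. The ester group is still on C9, the methyl group on N1 and the methylsulfonyl group on C3. Two bonds form: C9-N8 and N1-C3. Nothing leaves either molecule, so every atom on the left is found again on the right. C9-N7 and N8-C3, the two triple bonds of the drawing, are ring bonds on the right, and N7-N1 is a ring bond as well.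

The step drawn here, read from left to right, is a 1,3-dipolar cycloaddition of a nitrile imine to a nitrile.

We need two conventions for the numbers. For what comes next, unless something else is named, an energy here is an electronic energy at B3LYP-D3(BJ)/def2-SVP in the gas phase, and a barrier is counted from the complex of the two partners. In the same way, by bond order is meant the Wiberg bond order in the IAO basis.

Now follow the path from the reactant end. Watch C9 with N8 and N1 with C3, the two atom pairs that become bonded. At 3% of the stretch of the path in which the bonds change the electronic energy at B3LYP-D3(BJ)/def2-SVP in the gas phase is 3.5 kcal/mol above the complex of the two partners, with C9-N8 at 2.62 Å (bond order 0.07), N1-C3 at 2.36 Å (0.12).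

How high is the barrier? In the calculation the step has a barrier of 5.0 kcal/mol in electronic energy above the complex of the two partners at B3LYP-D3(BJ)/def2-SVP in the gas phase. Beside it stands a barrier of 7.2 kcal/mol in electronic energy above the complex of the two partners at ωB97M-V/def2-TZVP//B3LYP-D3(BJ)/def2-SVP in the gas phase.

Where does the transition state lie? The transition state lies at 28% of the stretch of the path in which the bonds change.

And by bond order, how far has the change gone at that point? The two forming bonds have made 15% of their change in bond order at the transition state, on average: by that measure (under 40% early, over 60% late) it is early; where it lies on the way, in per cent of the stretch, is another measure. The path runs in one stage.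

Then look again at C9-N8 and N1-C3. At 98% of the stretch of the path in which the bonds change the electronic energy at B3LYP-D3(BJ)/def2-SVP in the gas phase is 62.3 kcal/mol below the complex of the two partners, with C9-N8 at 1.48 Å (bond order 1.19), N1-C3 at 1.40 Å (1.20). At 98% of that stretch the path is not yet at its end: the energy there lies 23.0 kcal/mol above the minimum at the product end of the path. The step as a whole has a reaction energy of -85.3 kcal/mol in electronic energy between the minima at the two ends of the path at B3LYP-D3(BJ)/def2-SVP in the gas phase.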